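Let us start with what stands on the board. The diene `[CH2:3]=[CH:6]/[CH:2]=[CH:4]/C` carries a methyl group on C4, one end of its four-carbon chain, while the other end, C3, is a plain methylene. Between them sit C2 and C6. The other molecule, `N#C/[CH:7]=[CH:5]\C#N`, has a cyano group on each of its alkene carbons, C7 and C5, and the two cyano groups stand on the same side of the double bond. In the product `C[C@@H]1C=CC[C@H](C#N)[C@@H]1C#N` we find a six-membered ring with the methyl group next to one cyano-bearing carbon.

We read the bond changes off the drawing. C3-C7 forms and C4-C5 forms. C6-C2 rises to a double bond. C3-C6 drops to a single bond, C2-C4 drops to a single bond, and C7-C5 drops to a single bond. At the saddle point the reacting atoms form a ring of six atoms, and the path we are looking at is the endo one.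

How high would we put the climb with nothing but these drawings? The forecaster reasoned that the methyl group should make the diene a somewhat stronger donor. It reasoned that the two cyano groups should make the alkene a strong acceptor, so that the barrier should be moderate. It thought that the cis pair of cyano groups might add a small cost on top. For the reaction energy, the forecaster argued that two pi bonds would be traded for two sigma bonds, so it expected a clear release of energy.

Now we need a convention before any energy goes on the board: energies are given in electronic energy at ωB97M-V/def2-TZVP//B3LYP-D3(BJ)/def2-SVP in the gas phase, unless something else is named, and a barrier is counted from the separated molecules. For this saddle point the calculation finds a 15.5 kcal/mol barrier in electronic energy above the separated molecules at ωB97M-V/def2-TZVP//B3LYP-D3(BJ)/def2-SVP in the gas phase. On the climb, the blind forecast of 15.0 kcal/mol for the barrier in electronic energy above the separated molecules at ωB97M-V/def2-TZVP//B3LYP-D3(BJ)/def2-SVP in the gas phase was 0.5 kcal/mol too low, which counts as a hit. The product side comes out with a -48.3 kcal/mol reaction energy in electronic energy between the separate, relaxed molecules of the two sides at ωB97M-V/def2-TZVP//B3LYP-D3(BJ)/def2-SVP in the gas phase. The blind forecast of -36.0 kcal/mol for the reaction energy in electronic energy between the separate, relaxed molecules of the two sides at ωB97M-V/def2-TZVP//B3LYP-D3(BJ)/def2-SVP in the gas phase was 12.3 kcal/mol too high.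

That barrier is one way of quoting this saddle point, and we can change the level while leaving the geometries alone. Side by side, keeping the structures of the saddle point and of the minima on both sides as B3LYP-D3(BJ)/def2-SVP gave them, the barrier in electronic energy above the separated molecules in the gas phase is 10.0 kcal/mol at B3LYP-D3(BJ)/def2-SVP, 14.5 kcal/mol at M06-2X/def2-TZVP, 10.1 kcal/mol at PBE0-D3(BJ)/def2-TZVP, 13.6 kcal/mol at ωB97X-D/def2-SVP and 15.5 kcal/mol at ωB97M-V/def2-TZVP. We take the shifts one at a time. Going from B3LYP-D3(BJ)/def2-SVP to M06-2X/def2-TZVP//B3LYP-D3(BJ)/def2-SVP, in electronic energy in the gas phase, raises the barrier, counted from the separated molecules, by 4.5 kcal/mol. Going from B3LYP-D3(BJ)/def2-SVP to ωB97X-D/def2-SVP//B3LYP-D3(BJ)/def2-SVP, in electronic energy in the gas phase, raises the barrier, counted from the separated molecules, by 3.6 kcal/mol. Going from B3LYP-D3(BJ)/def2-SVP to PBE0-D3(BJ)/def2-TZVP//B3LYP-D3(BJ)/def2-SVP, in electronic energy in the gas phase, moves the barrier, counted from the separated molecules, by 0.1 kcal/mol, which counts as about the same.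

What remains on our board is the medium. With acetonitrile, going from the gas phase to a conductor-like polarizable continuum model of acetonitrile at B3LYP-D3(BJ)/def2-SVP, in electronic energy, lowers the barrier, counted from the separated molecules, by 2.1 kcal/mol. In the other model of the same solvent, going from the gas phase to the SMD (solvation model based on density) continuum model of acetonitrile at B3LYP-D3(BJ)/def2-SVP, in electronic energy, lowers the barrier, counted from the separated molecules, by 1.8 kcal/mol. For toluene, going from the gas phase to the SMD (solvation model based on density) continuum model of toluene at B3LYP-D3(BJ)/def2-SVP, in electronic energy, moves the barrier, counted from the separated molecules, by 0.0 kcal/mol, which counts as about the same.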